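In `C=C[N:3]=[N+:9]=[N-:8].CO[C:6](C)=[CH2:1]>>C=C[N:3]1[N:9]=[N:8][C@@:6](C)(OC)[CH2:1]1`, N3-C1 forms and N8-C6 forms; these are the two bonds to be made. No bond is drawn as breaking outright: C1-C6 drops to a single bond, and N3-N9 drops to a single bond. N3 carries the vinyl group and stands at one terminus of the azide chain, with N9 in the middle and N8 at the other terminus; N9 bears the formal positive charge and N8 the formal negative charge. C1 is the methylene end of the alkene, and C6 carries the methyl and methoxy groups. Once N3 is joined to C1 and N8 to C6, a ring of five atoms closes, made of N3, N9, N8, C6 and C1, and the formal charges are gone.

The step drawn here, read from left to right, is a 1,3-dipolar cycloaddition of an azide to an alkene.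

How high is the barrier of this step, and which number does that word stand for? What kind of energy is meant, and from which zero does the count begin? Throughout, unless the sentence names something else, read every energy as electronic energy at ωB97M-V/def2-TZVP on geometries from B3LYP-D3(BJ)/def2-SVP in the gas phase and every barrier as measured from the separated molecules.

The calculation places the saddle point at a barrier of 27.7 kcal/mol at ωB97M-V/def2-TZVP//B3LYP-D3(BJ)/def2-SVP in the gas phase, in electronic energy, above the separated molecules. The next rung brings a barrier of 28.4 kcal/mol at ωB97M-V/def2-TZVP//B3LYP-D3(BJ)/def2-SVP in the gas phase, in electronic energy with zero-point energy, above the separated molecules. The enthalpy of activation is the difference in enthalpy between the transition state and the reactants, with the thermal energy of both included. For this step the climb comes to a barrier of 28.0 kcal/mol at ωB97M-V/def2-TZVP//B3LYP-D3(BJ)/def2-SVP in the gas phase, in enthalpy, above the separated molecules. Free energy is the next rung, and here the step has a barrier of 40.6 kcal/mol at ωB97M-V/def2-TZVP//B3LYP-D3(BJ)/def2-SVP in the gas phase, in free energy (harmonic, 1 atm), above the separated molecules. The barrier, counted from the separated molecules, rises by 12.9 kcal/mol when free energy (harmonic, 1 atm) takes the place of electronic energy at B3LYP-D3(BJ)/def2-SVP in the gas phase. Treating the low modes after Grimme leads to a barrier of 41.3 kcal/mol at ωB97M-V/def2-TZVP//B3LYP-D3(BJ)/def2-SVP in the gas phase, in free energy (low modes after Grimme, 1 atm), above the separated molecules. The final change is the standard state, and the same treatment of low modes comes to a barrier of 39.4 kcal/mol at ωB97M-V/def2-TZVP//B3LYP-D3(BJ)/def2-SVP in the gas phase, in free energy (low modes after Grimme, 1 M), above the separated molecules. The harmonic treatment in that standard state gives a barrier of 38.7 kcal/mol at ωB97M-V/def2-TZVP//B3LYP-D3(BJ)/def2-SVP in the gas phase, in free energy (harmonic, 1 M), above the separated molecules.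

Every count so far has begun at the separated molecules. From where else can a barrier be counted? The two partners also form a complex, and this minimum at the reactant end of the path is a zero of its own. From that complex the step has a barrier of 27.1 kcal/mol at ωB97M-V/def2-TZVP//B3LYP-D3(BJ)/def2-SVP in the gas phase, in electronic energy, above the complex of the two partners. The same zero carries a barrier of 28.7 kcal/mol at ωB97M-V/def2-TZVP//B3LYP-D3(BJ)/def2-SVP in the gas phase, in free energy (low modes after Grimme, 1 atm), above the complex of the two partners. Counted from the complex of the two partners the barrier in electronic energy at B3LYP-D3(BJ)/def2-SVP in the gas phase is 2.0 kcal/mol higher than counted from the separated molecules. Keep basis-set superposition in mind: with a double-zeta basis, partners that sit close use each other's basis functions, so the complex and the saddle point both come out a few kcal/mol too low relative to the separated molecules.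

The path ends in a -22.0 kcal/mol reaction energy at B3LYP-D3(BJ)/def2-SVP in the gas phase, in electronic energy, between the minima at the two ends of the path. The step has a -27.4 kcal/mol reaction energy at ωB97M-V/def2-TZVP//B3LYP-D3(BJ)/def2-SVP in the gas phase, in electronic energy, between the minima at the two ends of the path.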